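I start with what is drawn. One partner is `[O-:2][N+:1]#[C:9]c1cccc(F)c1`. Its reacting carbon C9 carries a fluorophenyl ring, with the fluorine meta to the point of attachment. C9 is triply bonded to N1, and N1 bears the formal positive charge. O2 sits at the end with the formal negative charge. The other partner is `[CH2:3]=[CH:7]SC`. Its C7 carries the methylthio group, and C3 is a bare methylene end.

Now the bonds. C9-C7 forms. O2-C3 forms. That closes C9, N1, O2, C3 and C7 into the ring of `CS[C@@H:7]1[CH2:3][O:2][N:1]=[C:9]1c1cccc(F)c1`. In the drawing, C9-N1 drops to a double bond and C7-C3 drops to a single bond. The sulfur group ends up on the ring carbon next to the aryl-bearing one.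

How high is the climb? The forecaster reasoned that additions of this dipole to alkenes with one substituent should be facile. It thought that the sulfur group raises the alkene's filled orbital. It reasoned that the fluorinated ring should bring down the accepting orbital of the dipole, so the barrier was expected near the bottom of the usual range. For the reaction energy, the forecaster argued that trading two pi bonds for two sigma bonds should release much energy. It expected the lost conjugation of the aryl group with the dipole to trim that release somewhat.

I fix the convention: the level is ωB97M-V/def2-TZVP//B3LYP-D3(BJ)/def2-SVP in the gas phase and the energies are given in electronic energy, unless something else is named; a barrier is counted from the separated molecules. For this saddle point I get a barrier of 16.6 kcal/mol in electronic energy above the separated molecules at ωB97M-V/def2-TZVP//B3LYP-D3(BJ)/def2-SVP in the gas phase. On the height: the blind forecast of 13.0 kcal/mol for the barrier in electronic energy above the separated molecules at ωB97M-V/def2-TZVP//B3LYP-D3(BJ)/def2-SVP in the gas phase lies 3.6 kcal/mol under the calculated value. The blind forecast of -48.0 kcal/mol for the reaction energy in electronic energy between the separate, relaxed molecules of the two sides at ωB97M-V/def2-TZVP//B3LYP-D3(BJ)/def2-SVP in the gas phase lies 0.6 kcal/mol over the calculated value and counts as a hit.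

Next I change the kind of energy. Zero-point energy is the vibrational energy that a molecule keeps even in its lowest state. With it included I have a barrier of 17.1 kcal/mol in electronic energy with zero-point energy above the separated molecules at ωB97M-V/def2-TZVP//B3LYP-D3(BJ)/def2-SVP in the gas phase. The enthalpy version is a barrier of 16.8 kcal/mol in enthalpy above the separated molecules at ωB97M-V/def2-TZVP//B3LYP-D3(BJ)/def2-SVP in the gas phase. Then free energy: going from electronic energy to free energy (harmonic, 1 atm) at B3LYP-D3(BJ)/def2-SVP in the gas phase raises the barrier, counted from the separated molecules, by 12.9 kcal/mol. The same saddle point now carries a barrier of 29.4 kcal/mol in free energy (harmonic, 1 atm) above the separated molecules at ωB97M-V/def2-TZVP//B3LYP-D3(BJ)/def2-SVP in the gas phase. Treating the low modes differently yields a barrier of 30.5 kcal/mol in free energy (low modes after Grimme, 1 atm) above the separated molecules at ωB97M-V/def2-TZVP//B3LYP-D3(BJ)/def2-SVP in the gas phase. Changing the standard state as well, I arrive at a barrier of 28.6 kcal/mol in free energy (low modes after Grimme, 1 M) above the separated molecules at ωB97M-V/def2-TZVP//B3LYP-D3(BJ)/def2-SVP in the gas phase.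

Now I keep the geometries and swap the level. On the geometries optimised at B3LYP-D3(BJ)/def2-SVP, the saddle point's and those of the minima on both sides, the barrier in electronic energy above the separated molecules in the gas phase comes to 11.2 kcal/mol at B3LYP-D3(BJ)/def2-SVP, 9.7 kcal/mol at B3LYP-D3(BJ)/6-31G(d), 15.7 kcal/mol at ωB97X-D/def2-SVP, 19.3 kcal/mol at ωB97X-D/def2-TZVP and 16.6 kcal/mol at ωB97M-V/def2-TZVP. Against the geometry's own level, in electronic energy in the gas phase, the change from B3LYP-D3(BJ)/def2-SVP to ωB97X-D/def2-TZVP//B3LYP-D3(BJ)/def2-SVP raises the barrier, counted from the separated molecules, by 8.1 kcal/mol.

The medium comes at the end. For toluene, going from the gas phase to the SMD (solvation model based on density) continuum model of toluene at B3LYP-D3(BJ)/def2-SVP, in electronic energy, raises the barrier, counted from the separated molecules, by 1.7 kcal/mol. For acetonitrile, going from the gas phase to the SMD (solvation model based on density) continuum model of acetonitrile at B3LYP-D3(BJ)/def2-SVP, in electronic energy, raises the barrier, counted from the separated molecules, by 2.0 kcal/mol.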